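`Cc1cc(C2CC2)c[n:6]c1.C[C:3](=[O:7])[O:4][OH:5]`

The bonds to be made are N6-O5 and H5-O7, and those to be broken are O5-H5 and O5-O4, in the step `Cc1cc(C2CC2)c[n:6]c1.C[C:3](=[O:7])[O:4][OH:5]>>Cc1cc(C2CC2)c[n+:6]([O-:5])c1.C[C:3]([OH:7])=[O:4]`. The step drawn here, read from left to right, is an oxidation of a pyridine at nitrogen to its N-oxide by a peracid. Two molecules stand on the left. One, `Cc1c[n:6]cc(C2CC2)c1`, is a six-membered pyridine ring whose nitrogen is N6; a methyl group and a three-membered cyclopropyl ring occupy the two ring carbons meta to N6, and N6 itself bears no substituent and no formal charge. The other, `C[C:3](=[O:7])[O:4][OH:5]`, is peracetic acid. Its C3 carries a methyl group, a double bond to O7 and a single bond to O4, and its chain runs on through O4 and O5 to H5. O5 is the outer oxygen of that chain, the one bonded to H5, and O4 is the inner one, bonded to C3. Two molecules stand on the right as well: `Cc1cc(C2CC2)c[n+:6]([O-:5])c1`, the pyridine ring with O5 attached at N6, and `C[C:3](=[O:4])[OH:7]`, acetic acid. In the first of these, O5 is a terminal atom bonded to N6 alone, with a formal negative charge on O5 and a formal positive charge on N6. In acetic acid, the former H5 is bonded to O7, a hydroxyl oxygen, and C3-O7 drops to a single bond. O4-C3 rises to a double bond, which makes O4 the carbonyl oxygen of the acid. The class is one in which two molecules become two others; each reaction energy is the difference between the separate, relaxed molecules of the two sides: what the product side has, less what the reactant side has; a single level serves throughout, B3LYP-D3(BJ)/def2-SVP in the gas phase, for geometries and harmonic frequencies too. This step has an electronic reaction energy of -26.2 kcal/mol; with zero-point energy it stands at -25.6 kcal/mol: a correction of +0.6 kcal/mol. Zero-point energy is what vibrations hold even at absolute zero: the correction is the product side's zero-point energy less the reactant side's. Taking every class together, over 2,488 computed steps in which two molecules become two others, none larger than 24 non-hydrogen atoms, the median correction is +1.2 kcal/mol, four in five from -0.2 kcal/mol to +1.8 kcal/mol; a step of an unknown class can go by the rule by the count of molecules: its electronic reaction energy alone, with a margin of 1.8 kcal/mol. A step run backwards has the opposite correction, though, so that estimate holds only for steps like those counted. Among 58 counted steps of this class the median correction is +0.6 kcal/mol; +0.5 kcal/mol to +0.7 kcal/mol holds four in five; the step told here stands inside that range. Knowing the class sharpens the estimate: add 0.6 kcal/mol to the electronic reaction energy of a further step to reach the one with zero-point energy, margin 0.1 kcal/mol, and at least four in five of the counted corrections lie that near the median; a margin here is on the correction alone, not on the reaction energy's own accuracy. Here the rule by the count of molecules leaves -26.2 kcal/mol as it stands, and the calculation gives -25.6 kcal/mol: a gap of 0.6 kcal/mol, inside that rule's margin of 1.8 kcal/mol. With the class's median, -26.2 kcal/mol plus 0.6 kcal/mol, the estimate for this step, -25.6 kcal/mol, meets the computed value to the tenth; of the two the class's rule lands nearer.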